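On `[BH3-:6][NH3+:4].C[C:2](c1ccoc1)=[O:3]>>[BH2:6][NH2:4].C[C@H:2](c1ccoc1)[OH:3]`, the bonds to make are H4-O3 and H6-C2, and the bonds to break are H4-N4 and B6-H6. As drawn, from left to right, this step is a transfer of two hydrogens from an amine borane to a carbonyl group.

The amine borane `[BH3-:6][NH3+:4]` is one boron, B6, joined to one nitrogen, N4, with three hydrogens on each atom. As drawn, it carries a formal minus charge on B6 and a formal plus charge on N4, and the molecule as a whole is neutral. Two of those six hydrogens are named here after the atoms they start on: H6 on boron and H4 on nitrogen. The carbonyl partner `C[C:2](=[O:3])c1ccoc1` is a ketone. Its carbonyl carbon C2 carries a methyl group and a furan ring, and it is double-bonded to O3. The ring has five atoms, four carbons and one oxygen, and C2 hangs on a ring carbon that has no bond to the ring oxygen. That ring oxygen is unlabelled, and none of its bonds is among the changes.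

The two named hydrogens end up on the two ends of the carbonyl group: H4 passes from N4 to O3, and H6 passes from B6 to C2. C2-O3 drops to a single bond. B6-N4 is drawn as a single line on both sides of the arrow. The new alcohol `C[C@@H:2]([OH:3])c1ccoc1` has a hydroxyl group at O3, and its C2 bears four different groups, drawn in one definite configuration. The other product, `[BH2:6][NH2:4]`, has two hydrogens on B6 and two on N4, and it is drawn with no formal charges.

Electronic energies in the gas phase, barriers from the separated molecules; both levels on geometries from B3LYP-D3(BJ)/def2-SVP. Between M06-2X/def2-TZVP and ωB97M-V/def2-TZVP this step's barrier moves by +2.0 kcal/mol: from 7.1 kcal/mol to 9.1 kcal/mol. The class's own record, 34 steps computed alike: a median move of +2.1 kcal/mol, eight of ten from +1.7 kcal/mol to +2.3 kcal/mol: this step lies inside that span. For a next step of this class computed alike: add the class's median to the barrier at M06-2X/def2-TZVP and allow for 0.4 kcal/mol: so near the sum came to the barrier at ωB97M-V/def2-TZVP in eight of ten or more of these steps. On this step itself 7.1 kcal/mol with the median added gives 9.2 kcal/mol, 0.1 kcal/mol from the 9.1 kcal/mol at ωB97M-V/def2-TZVP: within that allowance.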